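For the step `COC[C@H:2](C)[C:1](=O)[N:3]=[N+:4]=[N-:9]>>COC[C@H:2](C)[N:3]=[C:1]=O.[N:4]#[N:9]`, how far along its path does the saddle point lie, how does that position go with the reaction energy, and does this step go with its class?

The bond to be made is C2-N3, and the bonds to be broken are C2-C1 and N3-N4. Two further bonds stay in place and change their drawn order: C1-N3 rises to a double bond, and N4-N9 goes from the double bond of the azide to the triple bond of molecular nitrogen. The reactant `COC[C@H](C)C(=O)N=[N+]=[N-]` is one open-chain molecule, an acyl azide. It comes apart into two molecules: the isocyanate `COC[C@H](C)N=C=O` and molecular nitrogen `N#N`. As drawn, from left to right, this step is a Curtius rearrangement.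

C1 is the carbonyl carbon of the reactant. It carries the carbonyl oxygen, the alkyl carbon C2 and the azide nitrogen N3. In the product C1 keeps its oxygen and stands at the centre of the isocyanate group, with a double bond on each side. C2 is the carbon that moves: it leaves C1 and takes up N3, carrying its three other substituents with it. These are a hydrogen, a methyl group and a methoxymethyl group, whose methylene carbon stands directly on C2 and whose ether oxygen is bonded to that methylene carbon. C2 is a stereocentre in the drawn reactant and in the drawn product, and in the drawing N3 takes the place that C1 held. N3 is bonded to C1 and N4 in the reactant, and to C1 and C2 in the product. N4 carries the formal positive charge of the azide and N9 the formal negative charge; the two leave as a neutral molecule. The chain beyond C2 stays as drawn from end to end. In this one step C2 passes from C1 to N3, and N4 and N9 leave as molecular nitrogen.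

Counted from the minimum at the reactant end of the path, the energies are electronic, at B3LYP-D3(BJ)/def2-SVP in the gas phase; how far a bond has come is measured by the share made of its change in Wiberg bond order from end to end of the path. 34.3 kcal/mol is the barrier, -46.8 kcal/mol the reaction energy. The saddle point in numbers: C2-N3 2.20 Å (bond order 0.15), C2-C1 1.60 Å (bond order 0.76) and N3-N4 1.80 Å (bond order 0.48). On the mean the three forming and breaking bonds have come 34% of their way at the saddle point; the 165 steps of its class computed alike show a median of 35%, eight of ten between 33% and 36%: this step lies at the lower edge of that span. Of these steps the half with a reaction energy of -47.7 kcal/mol or under has its saddle points at a median of 35%, the other half at 35%: in this class the two halves do not part clearly; this step is of the less downhill half. Three classes, computed alike and ordered by their median reaction energies, each with that median and, behind it, the median of how far the bonds have come at its saddle points: this step's class, 165 steps: -47.7 kcal/mol, 35%; a [2+2] cycloaddition of two ketenes to a cyclobutane-1,3-dione, 68 steps: -27.8 kcal/mol, 39%; a loss of carbon monoxide from a furan-2,3-dione to an alpha-oxoketene, 158 steps: +18.8 kcal/mol, 69%. On the same geometries the more reliable ωB97M-V/def2-TZVP gives this step a barrier of 26.5 kcal/mol and a reaction energy of -54.4 kcal/mol. At ωB97M-V/def2-TZVP the median reaction energy for this step's class would be about -56 kcal/mol in place of -47.7 kcal/mol.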